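The question is how the five-membered ring of `N#CC[C@H:1]1[CH:8]=[CH:5][CH2:9][S:3]1(=O)=O` gives up sulfur dioxide, how high the barrier to that loss stands and what the transition state looks like.

The forecaster thought of a cheletropic extrusion, in which the sulfur bridge would leave in one concerted pericyclic event. The drawing shows S3 bonded to C1 and C9 and carrying two oxygen atoms. C1 also carries the cyanomethyl group, C9 is a methylene, and C8 and C5 are joined by the ring double bond. The bonds that break are C1-S3 and C9-S3, and the products are sulfur dioxide and the diene `[CH2:9]=[CH:5]/[CH:8]=[CH:1]\CC#N`, whose chain runs through C1, C8, C5 and C9.

To the forecaster the two ends of the ring would differ mainly through the substituent. It reasoned that the cyanomethyl group should stabilise developing radical or allylic character at C1 somewhat better than the bare methylene at C9. It expected C1-S3 to be stretched a little further than C9-S3 at the transition state. The forecaster assumed that both bonds would have to lengthen, because the pericyclic event would need both to loosen at once.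

The forecaster reasoned that forming a conjugated diene should help the step along. It thought that the electronic reorganisation of the sulfone and the loss of two sigma bonds would cost real energy. It expected the cyanomethyl group to offer only weak stabilisation, and it expected only a slight lowering of the barrier compared with the parent ring. The forecaster pictured both carbon-sulfur bonds as partly broken and the diene as only partly conjugated at the saddle point. It concluded that the transition state would be neither early nor late but central.

Turning to the calculation, the path has a single stage, and the saddle point has a single imaginary frequency of 349i cm-1. On the substituted side the computed reactant has C1-S3 measuring 1.86 Å at the reactant end of the path. The optimised saddle point has C1-S3 measuring 2.33 Å at the transition state. The forecast of 2.45 Å for C1-S3 came out 0.12 Å too long, which counts as a hit. On the methylene side the computed reactant has C9-S3 measuring 1.84 Å at the reactant end of the path. The saddle point there has C9-S3 measuring 2.39 Å at the transition state. The forecast of 2.35 Å for C9-S3 came out 0.04 Å too short, which counts as a hit. Set side by side, C1-S3 at the transition state, 2.33 Å, is shorter than C9-S3, 2.39 Å. The blind forecast that C1-S3 would be stretched a little further than C9-S3 does not hold.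

For the energies, barriers are counted from the minimum at the reactant end of the path; unless something else is named they are given in electronic energy, in the gas phase, at B3LYP-D3(BJ)/def2-TZVP//B3LYP-D3(BJ)/def2-SVP. For the overall step the calculation has a reaction energy of 10.1 kcal/mol in electronic energy between the minima at the two ends of the path at B3LYP-D3(BJ)/def2-TZVP//B3LYP-D3(BJ)/def2-SVP in the gas phase. Going from the gas phase to the SMD (solvation model based on density) continuum model of acetonitrile at B3LYP-D3(BJ)/def2-SVP, in electronic energy, raises the barrier, counted from the reactant at its lowest located minimum, by 1.7 kcal/mol. Going from the gas phase to the SMD (solvation model based on density) continuum model of toluene at B3LYP-D3(BJ)/def2-SVP, in electronic energy, moves the barrier, counted from the reactant at its lowest located minimum, by 0.8 kcal/mol, which counts as about the same. Now the barrier, where with the saddle point and the minima on both sides kept as optimised at B3LYP-D3(BJ)/def2-SVP, the barrier in electronic energy above the minimum at the reactant end of the path in the gas phase comes to 25.0 kcal/mol at B3LYP-D3(BJ)/def2-SVP, 36.0 kcal/mol at M06-2X/6-31G(d), 37.6 kcal/mol at M06-2X/def2-TZVP, 38.2 kcal/mol at PBE0-D3(BJ)/def2-TZVP and 30.1 kcal/mol at B3LYP-D3(BJ)/def2-TZVP. The blind forecast of 36.0 kcal/mol for the barrier in electronic energy above the minimum at the reactant end of the path at B3LYP-D3(BJ)/def2-TZVP//B3LYP-D3(BJ)/def2-SVP in the gas phase came out 5.9 kcal/mol too high.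

How far the bonds have come is the remaining question, and by bond order is meant the Wiberg bond order in the IAO basis, by charge the IAO charge, at B3LYP-D3(BJ)/def2-SVP. At the saddle point the carbon-sulfur bonds show C1-S3 with a bond order of 0.33 at the transition state and C9-S3 with a bond order of 0.31. The ring carbons show C1-C8 with a bond order of 1.35, C5-C9 with a bond order of 1.41 and C8-C5 with a bond order of 1.50. For the atom that leaves, the calculation sets a charge of 1.90 e on S3 at the reactant end of the path beside a charge of 1.49 e on S3 at the transition state. Along the path C9-S3 and C1-S3 change together. C1-S3 makes up 53% of the stretching of the two breaking bonds in the imaginary mode, and C9-S3 makes up 47% of the stretching of the two breaking bonds in the imaginary mode. C1-S3 stands at 56% of its change in bond order at the transition state, and C9-S3 stands at 59% of its change in bond order. On average the two breaking bonds stand at 58% of their change in bond order. The blind forecast that the transition state would be central holds: the transition state is central.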